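`[Rh+2:4]<-1<-2<-3<-4(<-[c]5(C)[c-]4([c]1([c]3(C)[c]25C)C)C)(<-[n:6]1c(cccc1-c1ccnc[cH:1]1)[NH:7]c1cc(ccc1)C)[O:3]C(=[O:2])C`

We begin with what stays the same on both sides: two pyridine rings joined by one bond, an amino nitrogen on the first ring carrying H7 and a methylphenyl group, and N6 of that ring held on Rh4. Here is the step: `[Rh+2:4]<-1<-2<-3<-4(<-[c]5(C)[c-]4([c]1([c]3(C)[c]25C)C)C)(<-[n:6]1c(cccc1-c1ccnc[cH:1]1)[NH:7]c1cc(ccc1)C)[O:3]C(=[O:2])C>>[Rh+2:4]<-1<-2<-3<-45(<-[O:3]=C(C)[OH:2])(<-[n:6]6c(-c7ccnc[c:1]57)cccc6[NH:7]c5cccc(c5)C)<-[c]5([c-]1(C)[c]2([c]4([c]53C)C)C)C`. The neural network potential OrbMol v2 provided the energies and coordinates. Arrows mark ligand atoms that lend electrons to the metal, and arrows from neighbouring carbons stand together for one side-on hold. What sits on the metal at the start? In the starting complex Rh4 carries pentamethylcyclopentadienyl and acetate. Which atoms move? By the drawing, Rh4-C1 and H1-O2 form, and C1-H1 breaks. The drawing shows a metalation of an aromatic carbon by rhodium, with the proton passed to a bound carboxylate. We find C1 on the second pyridine ring, beside the carbon that joins the rings. In the end drawing Rh4, N6, C1 and the two carbons joining the rings form a five-membered ring. The acetate swaps roles: at the start O3 is its single-bonded oxygen and O2 its double-bonded one, and in the end drawing O3 is the double-bonded oxygen, still on Rh4, and O2 the single-bonded one.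

What does the drawing leave open? Does C1 already reach the metal? Though it is not drawn, at the start C1 is in contact with Rh4. What charge does the whole complex carry? The complex is a cation with one charge, computed without a counterion.

We now walk through the three points, starting with the bonds that change. Rh4-C1 passes from 2.58 Å before the step to 2.19 Å at the transition state and to 2.04 Å after the step. C1-H1 passes from 1.08 Å before the step to 1.35 Å at the transition state, and H1-O2 is 1.30 Å at the saddle point and 0.99 Å after the step. At the saddle point the angle C1-H1-O2 comes to 167°. Next we follow the atoms around the metal. Rh4-O3 is 2.12 Å at the saddle point, against 2.08 Å before the step and 2.19 Å after the step. Rh4-N6 passes from 2.14 Å through 2.11 Å at the saddle point to 2.11 Å. The angle O3-Rh4-C1 measures 101° in the transition state, and the angle N6-Rh4-C1 moves from 77° in the transition state to 78° after the step. Does H7 stay near the acetate? At the transition state the contact H7···O3 stands at 2.0 Å; it is 1.9 Å before the step and 2.3 Å after the step.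

Now we turn to the energies. OrbMol v2 approximates ωB97M-V/def2-TZVPD, and a small network trained at that level on similar steps corrected its electronic energies. Where do we set the zero? The start is the form with one arm of the carboxylate free, and the cost of reaching it from the chelate is left out. Barriers start from the starting minimum, as gas-phase electronic energy. On this scale we read an 11.8 kcal/mol barrier. A single initial conformer lies behind the barrier. The second minimum sits 1.3 kcal/mol below the first. Zero-point energy is not part of the electronic energies, while a hydrogen moves in this step.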